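The azide `N#CC[N:9]=[N+:4]=[N-:1]` carries a cyanomethyl group on N9; N4 is the central nitrogen with the positive formal charge, and N1 is the terminal nitrogen with the negative one. The alkene `[CH2:7]=[C:5](C)OCC` bears an ethoxy group and a methyl group on C5, while C7 is an unsubstituted methylene end.

Which bonds must change to reach `CCO[C@]1(C)CN=NN1CC#N`? With labels the step is `N#CC[N:9]=[N+:4]=[N-:1].CCO[C:5](C)=[CH2:7]>>CCO[C@@:5]1(C)[N:9](CC#N)[N:4]=[N:1][CH2:7]1`. N9-C5 forms and N1-C7 forms, so the substituted nitrogen is joined to the substituted carbon. C5-C7 drops to a single bond, and so does N4-N9. The product as drawn holds a ring of three nitrogens and two carbons.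

What does the saddle point look like? There the reacting atoms form a ring of five atoms. This structure and the minima on both sides were optimised at B3LYP-D3(BJ)/def2-SVP in the gas phase; each of the other levels is a single point on those structures.

How is the energy counted? Throughout, energies are given in electronic energy at B3LYP-D3(BJ)/def2-SVP in the gas phase, unless something else is named, and a barrier is counted from the separated molecules.

How does the barrier differ once the level is exchanged? The levels are taken one functional after another, beginning with the one that shares its functional with the optimisation. There, in electronic energy in the gas phase, the change from B3LYP-D3(BJ)/def2-SVP to B3LYP-D3(BJ)/6-31G(d)//B3LYP-D3(BJ)/def2-SVP lowers the barrier, counted from the separated molecules, by 1.9 kcal/mol.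

What does the next functional do with its two basis sets? For the one, in electronic energy in the gas phase, the change from B3LYP-D3(BJ)/def2-SVP to M06-2X/6-31G(d)//B3LYP-D3(BJ)/def2-SVP raises the barrier, counted from the separated molecules, by 4.4 kcal/mol. For the other, in electronic energy in the gas phase, the change from B3LYP-D3(BJ)/def2-SVP to M06-2X/def2-TZVP//B3LYP-D3(BJ)/def2-SVP raises the barrier, counted from the separated molecules, by 10.8 kcal/mol.

And the two remaining levels? Here in electronic energy in the gas phase, the change from B3LYP-D3(BJ)/def2-SVP to ωB97M-V/def2-TZVP//B3LYP-D3(BJ)/def2-SVP raises the barrier, counted from the separated molecules, by 7.8 kcal/mol. Finally, in electronic energy in the gas phase, the change from B3LYP-D3(BJ)/def2-SVP to ωB97X-D/def2-SVP//B3LYP-D3(BJ)/def2-SVP raises the barrier, counted from the separated molecules, by 4.5 kcal/mol.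

How high, then, is the barrier at each of these levels? In the calculation, the barrier in electronic energy above the separated molecules in the gas phase, always with the saddle point and the minima on both sides as optimised at B3LYP-D3(BJ)/def2-SVP, comes to 9.5 kcal/mol at B3LYP-D3(BJ)/def2-SVP, 7.6 kcal/mol at B3LYP-D3(BJ)/6-31G(d), 13.9 kcal/mol at M06-2X/6-31G(d), 20.3 kcal/mol at M06-2X/def2-TZVP, 17.3 kcal/mol at ωB97M-V/def2-TZVP and 14.0 kcal/mol at ωB97X-D/def2-SVP.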